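`C[C@H:4](c1ncco1)/[CH:5]=[CH:7]\[CH:1]=[CH2:2]`

The bond H4-C2 forms in `C[C@H:4](c1ncco1)/[CH:5]=[CH:7]\[CH:1]=[CH2:2]>>C/[C:4](c1ncco1)=[CH:5]/[CH:7]=[CH:1]\[CH3:2]`. The bond H4-C4 breaks. The step drawn here, read from left to right, is a [1,5]-sigmatropic hydrogen shift. The reactant `[CH2:2]=[CH:1]/[CH:7]=[CH:5]\[C@H:4](C)c1ncco1` is an open-chain diene with a substituted carbon at one end. That carbon, C4, is a stereocentre and carries four different things: the hydrogen H4, a methyl group, an oxazole ring and the chain that starts at C5. The oxazole is a five-membered ring of three carbons, one nitrogen and one oxygen, attached through the carbon that lies between the nitrogen and the oxygen. No bond of that ring appears among the changes. The chain runs from C4 through C5, C7 and C1 to C2, with a double bond between C5 and C7, a single bond between C7 and C1, and a double bond between C1 and C2. C5, C7 and C1 each bear one hydrogen, and C2 is a methylene end with two. As drawn, C4 and C1 stand cis across the C5-C7 double bond. H4 has to pass from C4 to C2, the other end of this five-carbon stretch. As it does, C4-C5 rises to a double bond and C7-C1 rises to a double bond, while C5-C7 and C1-C2 each drop to a single bond. In the product `[CH3:2]/[CH:1]=[CH:7]\[CH:5]=[C:4](\C)c1ncco1`, C2 is a methyl group holding the former H4. C4 is no longer a stereocentre: it bears its methyl group and the oxazole ring, and its new double bond goes to C5. As drawn, C5 and C2 stand cis across the new C7-C1 double bond. Both barriers are electronic energies in the gas phase, counted from the reactant at its lowest located minimum, on geometries from B3LYP-D3(BJ)/def2-SVP. -2.4 kcal/mol: by so much this step's barrier moves from B3LYP/def2-SVP, 35.7 kcal/mol, to B3LYP-D3(BJ)/def2-SVP, 33.3 kcal/mol. In its class, 502 steps computed alike, the same change comes to -1.2 kcal/mol in the median and to between -2.9 kcal/mol and +0.6 kcal/mol in eight of ten: this step lies inside that span. In eight of ten or more of these steps the class's median, added to the barrier at B3LYP/def2-SVP, gave the barrier at B3LYP-D3(BJ)/def2-SVP to within 1.8 kcal/mol: on a next step of the class computed alike allow for that much. For this step too the sum came within the allowance: 34.5 kcal/mol, 1.2 kcal/mol from its barrier at B3LYP-D3(BJ)/def2-SVP.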